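`C/[N:7]=[N+:8](\C)[N-:3]c1cc(F)cc(F)c1.Br[C:1]#[CH:2]`

The ring of five reacting atoms at the saddle point is made up of N3, N8, N7, C2 and C1, and the reaction as drawn is `C/[N:7]=[N+:8](\C)[N-:3]c1cc(F)cc(F)c1.Br[C:1]#[CH:2]>>C[N:7]1[N:8](C)[N:3](c2cc(F)cc(F)c2)[C:1](Br)=[CH:2]1`. The step drawn here, read from left to right, is a 1,3-dipolar cycloaddition of an azimine to an alkyne. The azimine `C/[N:7]=[N+:8](\C)[N-:3]c1cc(F)cc(F)c1` is an open chain of three nitrogen atoms, joined in the sequence N7, N8, N3. N7 carries a methyl group and stands in a double bond to N8. N8 bears the formal positive charge and a second methyl group, and a single bond links it to N3. N3, the other end of the chain, bears the formal negative charge and an aryl ring; this ring has two fluorine atoms, each meta to the carbon attached to N3. The alkyne `[CH:2]#[C:1]Br` is bromoacetylene: C1 and C2 share a triple bond, C1 bears the bromine atom and C2 bears a hydrogen atom. The two ends of the nitrogen chain are the atoms that bond to the alkyne, and the middle atom, N8, gains no bond to carbon. N7-C2 forms between the methyl-bearing end of the chain and the hydrogen-bearing carbon. N3-C1 forms between the aryl-bearing end of the chain and the bromine-bearing carbon. N7-N8 drops to a single bond, and C2-C1 drops from a triple bond to a double bond. The product `C[N:7]1[CH:2]=[C:1](Br)[N:3](c2cc(F)cc(F)c2)[N:8]1C` is a five-membered ring of three adjacent nitrogen atoms and two carbon atoms, and it holds no formal charge. Its one double bond joins C1, which keeps the bromine atom, to C2, which keeps the hydrogen atom. Both barriers count from the separated molecules, at B3LYP-D3(BJ)/def2-SVP in the gas phase, with geometries and harmonic frequencies of that level; in this class two molecules meet at the saddle point. Added here is the change in zero-point energy, the energy that a molecule's vibrations keep even at absolute zero. The barrier goes from 10.9 kcal/mol in electronic energy to 11.6 kcal/mol with zero-point energy: by +0.7 kcal/mol. In the 338 reactions counted for this class the median correction is +1.0 kcal/mol, four in five from +0.7 kcal/mol to +1.3 kcal/mol. Adding 1.0 kcal/mol to the electronic barrier of each of these reactions gave the one with zero-point energy to within 0.3 kcal/mol in at least four cases in five: the margin to keep. For this reaction the sum is 11.9 kcal/mol, the computed barrier 11.6 kcal/mol: a gap of 0.3 kcal/mol, inside the margin.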